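In `CC(=O)O[C:5]([CH:8]=[CH2:2])=[CH2:7].N#C[C:3]#[CH:9]>>CC(=O)O[C:5]1=[CH:8][CH2:2][C:3](C#N)=[CH:9][CH2:7]1` the bonds to be made are C2-C3 and C7-C9, and no sigma bond has to be broken. As drawn, from left to right, this step is a Diels-Alder reaction with an alkyne as the dienophile. The diene `[CH2:2]=[CH:8][C:5](=[CH2:7])OC(C)=O` is a chain of four carbons, C7, C5, C8 and C2, with its double bonds at C5-C7 and C2-C8. Its two ends, C7 and C2, are methylene groups. The inner carbon C5 bears the oxygen of an acetoxy group, and the inner carbon C8 bears a hydrogen. The dienophile `[CH:9]#[C:3]C#N` is a terminal alkyne: C3 carries a cyano group and C9 a hydrogen. C2-C3 joins a methylene end to the carbon with the cyano group, and C7-C9 joins the other methylene end to the carbon with the hydrogen. The product `CC(=O)O[C:5]1=[CH:8][CH2:2][C:3](C#N)=[CH:9][CH2:7]1` has a new six-membered ring. In it C5-C7 and C2-C8 drop to single bonds, C8-C5 rises to a double bond, and the triple bond C3-C9 becomes a double bond. On geometries from B3LYP-D3(BJ)/def2-SVP throughout: electronic energies in the gas phase, with barriers from the separated molecules. At B3LYP-D3(BJ)/def2-SVP this step's barrier is 12.4 kcal/mol, at ωB97M-V/def2-TZVP 18.5 kcal/mol: a move by +6.1 kcal/mol. Among the 377 steps of its class computed alike the median move is +6.2 kcal/mol; between +4.8 kcal/mol and +8.3 kcal/mol lie eight of ten: this step lies inside that span. The ωB97M-V/def2-TZVP barrier of a next step computed alike is estimated from its B3LYP-D3(BJ)/def2-SVP barrier by adding the class's median, and 2.1 kcal/mol is the allowance: in eight of ten cases or more a counted step stayed within the allowance. Before anything is added, this step's two barriers stand 6.1 kcal/mol apart; the median puts the sum at 18.6 kcal/mol, a distance of 0.1 kcal/mol: within the allowance. This step is one of the 377 steps counted.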